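Every bond stays in place across the step, and the start and the end are drawn alike. The first case is `c1c2n[cH:9][c:5](n2[n:7]cc1)[C:3]([NH:6][c:2]1cc(NC(c2cnc(C(F)(F)F)cc2)=O)cc[c:1]1C)=[O:4]`, molecule A, and the second is `c1(COc2ccncc2)[c:12](cccc1)[NH:10][C:13]([c:14]1cc2c(ccs2)n1C)=[O:11]`, molecule B. Each shows a rotation about the carbon-nitrogen bond in an N-aryl amide. In both drawings the moving bond joins a carbonyl carbon to a nitrogen that holds one hydrogen and a benzene ring, and the carbonyl carbon also holds a five-membered aromatic ring. The neural network potential OrbMol v2 supplied the energies and coordinates. The drawings part at the ring atoms beside the axis. C5 is bonded to a ring-fusion nitrogen shared with a six-membered ring, and that nitrogen is bonded in turn to N7, whereas C14 is bonded to a methyl-bearing nitrogen in a ring fused to a thiophene ring. Beside C2 stands C1 with its methyl group; beside C12 a ring carbon holds a methylene linked through oxygen to a pyridine ring. The account takes molecule A first, then molecule B, each from the starting form onward.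

In the starting form C2 of molecule A stands on the side of O4, and in the final form H6 does. At the top of the barrier both groups on N6 of molecule A lean toward O4, one on each face of the carbonyl plane. At the top of the barrier the torsion angle O4-C3-N6-H6 of molecule A comes to 79°; it is about -170° in the starting form and about 10° in the final form. The torsion O4-C3-N6-C2 of molecule A is about -5° in the starting form, -61° at the top of the barrier and about -160° in the final form. C3-N6 of molecule A goes from 1.36 Å in the starting form to 1.43 Å at the top of the barrier and to 1.38 Å in the final form. The angle sum at N6 of molecule A is 359° in the starting form, about 350° at the top of the barrier and 359° in the final form. H6···N7 of molecule A goes from 2.0 Å in the starting form to 3.5 Å at the top of the barrier and to 4.0 Å in the final form. A turn about C2-N6 of molecule A comes with the motion: the twist about C2-N6 (zero when flat) of molecule A moves from about 60° through about 30° at the top of the barrier to about 30°. A turn about C3-C5 of molecule A comes with the motion: at the top of the barrier the twist about C3-C5 (zero when flat) of molecule A comes to about 25°; it is about 5° in the starting form and about 30° in the final form. Counting starts at the starting form, with gas-phase electronic energy. The climb reaches a saddle point 17.5 kcal/mol above the start for molecule A. One starting conformer of each molecule was followed. The second minimum of molecule A sits 2.6 kcal/mol above the first, which leaves 14.9 kcal/mol for the reverse step of molecule A. OrbMol v2 approximates ωB97M-V/def2-TZVPD.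

C12 and H10 of molecule B trade places: C12 is on the side of O11 in the starting form, H10 in the final form. C13-N10 of molecule B goes from 1.37 Å in the starting form to 1.44 Å at the top of the barrier and to 1.38 Å in the final form. Crossing takes a 12.4 kcal/mol barrier for molecule B, and the step of molecule B ends 3.5 kcal/mol above its start. Each molecule has one computed saddle point here, and more may exist. A turn about C14-C13 of molecule B comes with the motion, and a turn about N10-C12 of molecule B comes with the motion. Molecule A has the higher barrier, 5.1 kcal/mol above that of molecule B. Molecule A alone carries a second amide, on its benzene ring, that leads to a pyridine ring bearing a trifluoromethyl group. The molecules differ in more than the groups next to the axis.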